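What the forecaster could see was the pair of drawn structures, the list of bonds that change, and the level and medium asked about; what it could not see was any computed number. The reactant is `O=[N+]([O-])c1c[cH:11][cH:4][cH:3][c:2]1[O:6][CH2:7][CH:8]=[CH2:9]`, an allyl ether of a benzene ring that carries a nitro group next to the ether carbon C2. The product is `O=[N+]([O-])C1=C[CH:11]=[CH:4][C@H:3]([CH2:9][CH:8]=[CH2:7])[C:2]1=[O:6]`, a cyclohexadienone with the allyl chain now attached at C3. Reading one structure against the other, O6-C7 breaks and C3-C9 forms. C2-O6 rises to a double bond, as does C7-C8 within the allyl unit, while C8-C9 drops to a single bond. Six of the labelled atoms make up the ring of the transition state, which has the boat shape, and a changing bond lies outside that ring.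

From the structures alone, the forecaster reasoned that the ring would give up its cyclic conjugation in this step. It expected the barrier to stand above that of a simple allyl vinyl ether for this reason. The forecaster thought the nitro group would make C3 a poorer nucleophile, and it expected a slight further rise from that. The boat arrangement should, in the forecaster's view, cost something more than a chair. On geometry, the forecaster pictured a somewhat dissociative saddle point. It argued that the breaking bond to oxygen would stretch readily, and it reasoned that the ring carbon would resist pyramidalization. The forming bond was therefore expected to be the longer of the two. The forecaster judged that the energetic cost of the step should push the saddle point toward the product, but it thought the long forming bond would offset this. Its guess for the position of the transition state was central.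

The geometry comes before the energy. The optimised saddle point, which has a single imaginary frequency of 322i cm-1, shows a C3-C9 distance of 2.26 Å at the transition state. For this carbon-carbon contact, the forecast of 2.30 Å for C3-C9 is 0.04 Å longer than the calculated value and counts as a hit. The ether bond starts with an O6-C7 distance of 1.42 Å at the reactant end of the path, and the saddle point has an O6-C7 distance of 2.25 Å at the transition state. The forecast of 2.10 Å for O6-C7 is 0.15 Å shorter than the calculated value and counts as a hit.

How far each bond has come is a question of bond order, and by bond order is meant the Wiberg bond order in the IAO basis, by charge the IAO charge, at B3LYP-D3(BJ)/def2-SVP. The computed structure carries a bond order of 0.35 for C3-C9 at the transition state and a bond order of 0.22 for O6-C7. Expressed as progress, C3-C9 stands at 37% of its change in bond order, whereas O6-C7 stands at 77% of its change in bond order. The calculation also finds that the path runs in one stage, and the two forming and breaking bonds have made 57% of their change in bond order on average at the transition state. On where the saddle point lies along the path, the blind forecast that the transition state would be central holds: the saddle point is central.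

The remaining question is how high the saddle point stands. As to convention, what follows is enthalpy at ωB97M-V/def2-TZVP on geometries from B3LYP-D3(BJ)/def2-SVP in the gas phase wherever nothing else is named, with each barrier counted from the reactant at its lowest located minimum. The product side is reached with a reaction energy of 10.4 kcal/mol in enthalpy between the separate, relaxed molecules of the two sides at ωB97M-V/def2-TZVP//B3LYP-D3(BJ)/def2-SVP in the gas phase. The choice of functional matters for the climb: keeping the structures of the saddle point and of the minima on both sides as B3LYP-D3(BJ)/def2-SVP gave them, the barrier in enthalpy above the reactant at its lowest located minimum in the gas phase is 35.5 kcal/mol at B3LYP-D3(BJ)/def2-SVP, 36.0 kcal/mol at B3LYP/6-31G(d), 33.3 kcal/mol at B3LYP-D3(BJ)/6-31G(d), 43.4 kcal/mol at M06-2X/def2-TZVP and 41.9 kcal/mol at ωB97M-V/def2-TZVP. Against the value given there for the reference level, the blind forecast of 38.0 kcal/mol for the barrier in enthalpy above the reactant at its lowest located minimum at ωB97M-V/def2-TZVP//B3LYP-D3(BJ)/def2-SVP in the gas phase lies 3.9 kcal/mol under the calculated value.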